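To the forecaster, the two structures `[CH:9]#[C:1][NH2:3]` and `C/[CH:6]=[CH:2]\N` suggested a group transfer of the ene type, and it pictured all the changes developing through one cyclic arrangement of the reacting atoms. The bookkeeping can be read from the drawings. H3 leaves N3 and ends on C2, so N3-H3 breaks and C2-H3 forms. C9, the terminal carbon of the alkyne, is joined to C6 in the product, so C6-C9 forms. The product carries cumulated double bonds from C9 through C1 to N3, and C2 and C6 are joined by a single bond there.

On the height of the barrier the forecaster reasoned in two directions. It argued that both amino groups would push electron density toward the very carbons that have to join, so that the carbon-carbon bond formation should be electronically mismatched. It reasoned that this mismatch would speak against an easy reaction. The forecaster thought, on the other side, that the bond from nitrogen to hydrogen would be weak and polar enough to bring the barrier somewhat below what it expected of unassisted pericyclic hydrogen transfers. For the geometry, the forecaster assumed that the new carbon-carbon contact would still be long at the saddle point, while the donor bond to hydrogen should already be clearly stretched. With both changes pictured as similarly advanced, it concluded that the transition state should lie in the middle of the path.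

For naming what follows, partner A is `[CH:9]#[C:1][NH2:3]`, which bears C1, N3, H3 and C9, and partner B is `C/[CH:6]=[CH:2]\N`, which bears C2 and C6. The reacting atoms form a ring of six atoms at the transition state, and the path has a single stage. The optimised saddle point has C6-C9 measuring 1.92 Å at the transition state, against C6-C9 measuring 1.52 Å at the product end of the path. On this distance, the blind forecast of 2.15 Å for C6-C9 at the transition state was 0.23 Å too long. The donor bond comes next: the calculation finds N3-H3 measuring 1.06 Å, beside N3-H3 measuring 1.03 Å at the reactant end of the path. The blind forecast of 1.25 Å for N3-H3 at the transition state was 0.19 Å too long. The hydrogen's new contact appears as C2-H3 measuring 1.92 Å.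

How far each bond has come is a question for the bond orders; the bond orders are of Wiberg's kind, in the IAO basis and the charges are IAO charges, at B3LYP-D3(BJ)/def2-SVP. By that count C6-C9 has made 52% of its change in bond order at the transition state, while N3-H3 has made 5% of its change in bond order and C2-H3 has made 13% of its change in bond order. The forming of C6-C9 and the breaking of N3-H3 are thus less evenly advanced than the forecaster pictured, with C6-C9 well ahead. The imaginary mode, with a single imaginary frequency of 469i cm-1, can be asked the same thing: of the stretching of the three forming and breaking bonds in the imaginary mode, C6-C9 makes up 84%. Over the set, the three forming and breaking bonds have made 23% of their change in bond order on average at the transition state. As to where the saddle point lies, the blind forecast that the transition state would be central does not hold: the transition state is early.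

The frontier orbitals and the charge flow between the two molecules were also evaluated. Here the gap from the HOMO of partner A to the LUMO of partner B at B3LYP-D3(BJ)/def2-SVP, 7.3 eV, is larger than the gap from the HOMO of partner B to the LUMO of partner A at B3LYP-D3(BJ)/def2-SVP, 6.4 eV, and partner B has given up 0.13 e of charge at the transition state.

There remains the energy, for which the level is ωB97M-V/def2-TZVP//B3LYP-D3(BJ)/def2-SVP in the gas phase and the energies are given in electronic energy, unless something else is named; a barrier is counted from the separated molecules. The climb comes out as a barrier of 33.4 kcal/mol in electronic energy above the separated molecules at ωB97M-V/def2-TZVP//B3LYP-D3(BJ)/def2-SVP in the gas phase. Set against this value, the blind forecast of 30.0 kcal/mol for the barrier in electronic energy above the separated molecules at ωB97M-V/def2-TZVP//B3LYP-D3(BJ)/def2-SVP in the gas phase was 3.4 kcal/mol too low.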